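`C[C@H]1C[N:7]([CH3:2])[C:6]1=[O:9]`

Four atoms carry every change in this step: C2, N7, C6 and O9, and at the saddle point they close into a ring of four reacting atoms. What do the drawn structures say about them? The reactant `C[C@H]1C[N:7]([CH3:2])[C:6]1=[O:9]` is a four-membered cyclic amide with a methyl group, C2, on the nitrogen N7. N7 is bonded to the carbonyl carbon C6, and C6 bears the oxygen O9. In the product `C[C@H]1C[N:7]=[C:6]1[O:9][CH3:2]` the same methyl group stands on O9. So the methyl carbon has to leave the nitrogen and arrive at the oxygen: N7-C2 breaks and C2-O9 forms. The bonds between them answer in the same step. N7-C6 rises to a double bond. C6-O9 drops to a single bond. The second methyl group, on the stereocentre of the small ring, keeps all its bonds.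

What has to be known before any height can be quoted for this methyl shift? A height means something only with its convention attached, and that convention is this: the level is B3LYP-D3(BJ)/def2-SVP in the gas phase and the energies are given in electronic energy, unless something else is named; a barrier is counted from the minimum at the reactant end of the path. The saddle point and the minima on either side of it were optimised there, and every other level named below is a single point on those structures.

How high is the saddle point, then, and what does each of the four levels say about it? The whole set stands side by side: with the saddle point and the minima on both sides kept as optimised at B3LYP-D3(BJ)/def2-SVP, the barrier in electronic energy above the minimum at the reactant end of the path in the gas phase comes to 85.3 kcal/mol at B3LYP-D3(BJ)/def2-SVP, 85.2 kcal/mol at B3LYP/def2-SVP, 89.1 kcal/mol at M06-2X/def2-TZVP and 85.8 kcal/mol at ωB97M-V/def2-TZVP.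

The sceptic's next question is what each change of level does to that number, taken one level at a time. What happens when the dispersion correction is left off and the basis set is kept? Here set against B3LYP-D3(BJ)/def2-SVP, B3LYP/def2-SVP//B3LYP-D3(BJ)/def2-SVP moves the barrier, counted from the minimum at the reactant end of the path, by 0.1 kcal/mol, which counts as about the same, both in electronic energy in the gas phase. What of the two levels that come with the triple-zeta basis set? For one of them, set against B3LYP-D3(BJ)/def2-SVP, M06-2X/def2-TZVP//B3LYP-D3(BJ)/def2-SVP raises the barrier, counted from the minimum at the reactant end of the path, by 3.8 kcal/mol, both in electronic energy in the gas phase. For the other, set against B3LYP-D3(BJ)/def2-SVP, ωB97M-V/def2-TZVP//B3LYP-D3(BJ)/def2-SVP moves the barrier, counted from the minimum at the reactant end of the path, by 0.5 kcal/mol, which counts as about the same, both in electronic energy in the gas phase.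

One thing remains to be asked: where does the product end of the path lie against the reactant end? At the geometry's own level the step has a 28.7 kcal/mol reaction energy in electronic energy between the minima at the two ends of the path at B3LYP-D3(BJ)/def2-SVP in the gas phase. With the dispersion correction left off, the calculation gives a 27.8 kcal/mol reaction energy in electronic energy between the minima at the two ends of the path at B3LYP/def2-SVP//B3LYP-D3(BJ)/def2-SVP in the gas phase. Then comes a 22.8 kcal/mol reaction energy in electronic energy between the minima at the two ends of the path at M06-2X/def2-TZVP//B3LYP-D3(BJ)/def2-SVP in the gas phase. The fourth value is a 24.2 kcal/mol reaction energy in electronic energy between the minima at the two ends of the path at ωB97M-V/def2-TZVP//B3LYP-D3(BJ)/def2-SVP in the gas phase.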